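The reactant `[H]/N=[C:2](C)\[CH:4]=[CH:7]/[O:6][CH3:1]` carries, read from one side to the other, an imine carbon C2 with a methyl group and an imine nitrogen on it, then the double bond between C4 and C7, then the ether oxygen O6, and finally the methoxy carbon C1 with the hydrogen H1. The products are formaldehyde `[CH2:1]=[O:6]`, the aldimine `[H]/N=[CH:2]/C` and acetylene `[CH:7]#[CH:4]`. Setting the two sides next to each other gives the list of changes. C2-H1 forms. C1-H1 breaks, C7-O6 breaks and C2-C4 breaks. C1-O6 rises to a double bond, and the C7-C4 double bond of the reactant is drawn as a triple bond in acetylene. The six atoms H1, C1, O6, C7, C4 and C2 form a ring at the transition state, and one molecule is set against three.

What would one expect from these structures alone? The forecaster reasoned that the oxygen lone pair should help to release the methoxy hydrogen. It thought that C2 could take up a hydrogen readily, since its imine unit would remain unchanged. The forecaster judged the middle of the ring to be the costly part, because the two alkene carbons would have to approach linearity with poor overlap. It also argued that acetylene would store much energy, and it expected a barrier above that of an ordinary allylic case of this kind. For the geometry, the forecaster pictured the carbon-carbon cleavage as running further than the hydrogen shift, because the developing triple bond and the heavy fragments would push apart. It expected a strongly stretched C2-C4 and a hydrogen held between its two carbons.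

The geometry of the saddle point speaks to this directly. The calculation places C2-H1 at 1.24 Å and C1-H1 at 1.40 Å and C7-O6 at 1.93 Å and C2-C4 at 2.05 Å at the transition state. For the breaking bond to hydrogen, the forecast of 1.32 Å for C1-H1 came out 0.08 Å too short, which counts as a hit. For the carbon-carbon bond, the forecast of 2.15 Å for C2-C4 came out 0.10 Å too long, which counts as a hit.

Distances of different kinds of bond are awkward to set against each other, and bond orders serve here in their place; the bond orders are of Wiberg's kind, in the IAO basis and the charges are IAO charges, at B3LYP-D3(BJ)/def2-SVP on the data set's geometries. The calculation gives a C1-H1 bond order of 0.36 at the transition state and a C2-C4 bond order of 0.39. On how far each of these has come: C1-H1 stands at 62% of its change in bond order, and C2-C4 stands at 62% of its change in bond order. On which of the two is further along: the blind forecast that C2-C4 would be further along than C1-H1 at the transition state does not hold: C2-C4 and C1-H1 are about equally far along at the transition state. The remaining two entries belong to the same picture: C2-H1 stands at 61% of its change in bond order at the transition state, and C7-O6 stands at 64% of its change in bond order. Across the ring, on average the four forming and breaking bonds stand at 62% of their change in bond order, and the saddle point is late. The two bonds that gain order inside the ring show a C1-O6 bond order of 1.43 at the transition state and a C7-C4 bond order of 2.41.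

How is the charge spread over the ring at this point? The calculation finds -0.40 e on O6 and -0.26 e on C4, with 0.11 e on H1.

The energies need a convention: unless something else is named, an energy here is an electronic energy at B3LYP-D3/TZVP in the gas phase, and a barrier is counted from the reactant as the data set optimised it on its own. The energies are the RGD1 data set's own, at B3LYP-D3/TZVP; the set assigned the saddle point to this reaction with a trained classifier and reports no path followed from it at a DFT level; bond orders and charges are ours, at B3LYP-D3(BJ)/def2-SVP on the data set's geometries. What is shown, then, is a stationary point and its two sides, each described by its own numbers. The calculation gives a 104.2 kcal/mol barrier in electronic energy at B3LYP-D3/TZVP in the gas phase (above the reactant as the data set optimised it on its own). On the height of the barrier, the blind forecast of 57.0 kcal/mol for the barrier in electronic energy at B3LYP-D3/TZVP in the gas phase (above the reactant as the data set optimised it on its own) came out 47.2 kcal/mol too low. For the comparison of the two sides the calculation gives a reaction energy of 56.0 kcal/mol in electronic energy at B3LYP-D3/TZVP in the gas phase (between the molecules of the two sides, each as the data set optimised it on its own). For the back reaction, in which the three small molecules meet in one six-membered ring, the calculation gives a 48.1 kcal/mol reverse barrier in electronic energy at B3LYP-D3/TZVP in the gas phase (above the separate products, each as the data set optimised it on its own).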